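Which bonds change in this molecule, and how high is the barrier of the step?

Start with the drawing: `Fc1ccccc1[S@@:8]([S:7][CH3:3])=[O:5]>>[CH2:3]=[S:7].Fc1ccccc1[S:8][OH:5]`. In the reactant `[CH3:3][S:7][S@@:8](=[O:5])c1ccccc1F`, S8 carries three groups: a fluorophenyl ring, with the fluorine on the ring carbon next to the one bound to S8; the oxygen O5, on a double bond; and S7, on a single bond. S7 links S8 to C3, a methyl carbon with three hydrogens, one of them named H3. The reacting atoms therefore form a chain of five: O5, S8, S7, C3 and H3, with O5 and H3 at its two ends.

As drawn, from left to right, this step is a syn elimination of a thiosulfinate over five centres, giving a thiocarbonyl compound and a sulfenic acid.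

Now the bonds, as drawn. Two bonds break, H3-C3 and S7-S8, and one forms, H3-O5. The C3-S7 bond rises to a double bond. In the first product, `[CH2:3]=[S:7]`, C3 bears two hydrogens and its double bond to S7, and S7 bears nothing else. In the second, `[OH:5][S:8]c1ccccc1F`, O5 bears the former H3 and stands on S8 by a single bond, and S8 bears O5 and the fluorophenyl ring.

In this class one molecule passes through the saddle point; its barriers here are measured from the reactant at its lowest located minimum, at B3LYP-D3(BJ)/def2-SVP, gas phase, on that level's own geometries and harmonic frequencies. At absolute zero the vibrations still hold energy, the zero-point energy; its change up to the saddle point corrects the electronic barrier. This step's barrier is 17.9 kcal/mol in electronic energy and 14.5 kcal/mol with zero-point energy: a correction of -3.4 kcal/mol. With 96 of the class's steps counted the median correction is -3.5 kcal/mol; four in five range from -3.9 kcal/mol to -3.3 kcal/mol; the step told here lies inside that range. A margin of 0.4 kcal/mol around the electronic barrier less 3.5 kcal/mol took in at least four in five of these steps: keep it for a further step. What the median correction gives here, 14.4 kcal/mol, misses the computed 14.5 kcal/mol by 0.1 kcal/mol: inside the margin. The def2-SVP basis is too small for the bonds of oxidised sulfur. On the same geometries the more reliable ωB97M-V/def2-TZVP gives this step an electronic barrier of 29.3 kcal/mol.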